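`C[C:8]1=[CH:5][C:2](=O)[C@@:9]1(C)C(F)F`

When this four-membered ring opens, what separates the path to the E-alkene from the path to the Z-alkene?

Start at the board, with what you can read off the drawing. The ring has four atoms, all of them carbon. C2 carries the carbonyl oxygen, C5 carries one hydrogen, and C8 carries a methyl group. C5 and C8 share the ring double bond. C9 is the saturated ring carbon, and it holds four different groups: C2, C8, a methyl group and the difluoromethyl group.

Now write out both paths. The path to the E-alkene is `C[C:8]1=[CH:5][C:2](=O)[C@@:9]1(C)C(F)F>>C/[C:8]([CH:5]=[C:2]=O)=[C:9](/C)C(F)F`, and the path to the Z-alkene is `C[C:8]1=[CH:5][C:2](=O)[C@:9]1(C)C(F)F>>C/[C:8]([CH:5]=[C:2]=O)=[C:9](\C)C(F)F`. The two starting rings are drawn as mirror images, but either enantiomer can take either path. One molecule goes in, one molecule comes out, and no atom leaves.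

Which bonds change? You will find the same list on both paths. C2-C9 breaks, and the ring is gone. C2-C5 rises to a double bond. C2 now carries two double bonds, one to C5 and one to oxygen, and that is the ketene end of the chain. C5-C8 drops to a single bond. C8-C9 rises to a double bond, and this is the new alkene.

The bonds, then, give you one list and the fork gives you two names. Look at the new alkene. C9 bears its methyl group and the difluoromethyl group, while C8 bears its methyl group and the chain to the ketene. The E-alkene and the Z-alkene are the two ways of arranging these groups across that double bond.

Three questions stand open. How far has the breaking bond stretched at each transition state? How high is each barrier? And what separates the two products in energy?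

One convention comes in before you measure anything: bond orders are Wiberg bond orders in the IAO basis, at B3LYP-D3(BJ)/def2-SVP. Take the E-alkene path first, where the optimised saddle point shows C2-C9 at 2.17 Å at the E-alkene transition state. Turn now to the Z-alkene path, whose saddle point shows C2-C9 at 2.17 Å at the Z-alkene transition state.

On to the energies. What follows is electronic energy at ωB97M-V/def2-TZVP on geometries from B3LYP-D3(BJ)/def2-SVP in the gas phase wherever nothing else is named, with each barrier counted from the reactant at its lowest located minimum. How high are the two barriers? Going from the Z-alkene path to the E-alkene path raises the barrier in electronic energy above the reactant at its lowest located minimum at ωB97M-V/def2-TZVP//B3LYP-D3(BJ)/def2-SVP in the gas phase by 3.8 kcal/mol, from 28.8 kcal/mol to 32.6 kcal/mol. What verdict does the calculation reach on the two paths? The Z-alkene path is favoured over the E-alkene path, of the paths computed.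

What sets the two transition states apart? Go back to the ring bond you have just measured. C2-C9 at the Z-alkene transition state, 2.17 Å, and that bond at the E-alkene transition state, 2.17 Å, are about the same. And where does each saddle point stand on the way from the ring to the open chain? The transition state is late in both paths.

Now put the two open chains with their ketene ends side by side. The reaction energy in electronic energy between the separate, relaxed molecules of the two sides at ωB97M-V/def2-TZVP//B3LYP-D3(BJ)/def2-SVP in the gas phase on the Z-alkene path, 4.2 kcal/mol, and that on the E-alkene path, 4.3 kcal/mol, are about the same.

Finally, how does the gap look with the method that built the geometries? The barrier in electronic energy above the reactant at its lowest located minimum at B3LYP-D3(BJ)/def2-SVP in the gas phase on the E-alkene path, 29.4 kcal/mol, is higher than that on the Z-alkene path, 26.5 kcal/mol.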